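In `CC(=O)O[C:6]1=[CH:10][C@H:1]2[CH2:3][CH2:7][C@@H:2]1[C:8](C#N)=[C:9]2C#N>>CC(=O)O[c:6]1[cH:10][cH:1][c:9](C#N)[c:8](C#N)[cH:2]1.[CH2:3]=[CH2:7]`, a cyano group stands on C8 and another on C9, the two carbons of one double bond, and these carbons are bonded to C2 and C1 respectively. An acetoxy group, joined through its oxygen, stands on C6, which is bonded to C2 and carries a double bond to C10, a carbon with one hydrogen that is bonded to C1. C1 and C2 each bear one hydrogen. A third link runs between them beside those two carbon paths: two methylene groups, C3 and C7, with C3 on C1 and C7 on C2.

The reaction removes that link. C1-C3 breaks and C2-C7 breaks, and the two methylene carbons leave as ethene, in which C7-C3 rises to a double bond. What is new in the other product is a benzene ring, built from the two carbon paths that remain between C1 and C2. In it, C1-C10, C1-C9, C6-C2 and C2-C8 gain double-bond character, and C10-C6 and C8-C9, drawn double in the reactant, are bonds of that ring. C1 and C2 now bear a hydrogen as their one substituent.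

34 reactions that we have computed ourselves make up a card (a summary in numbers, counted over reactions of one class) of this reaction's class: each is, as drawn, a retro-Diels-Alder loss of an alkene from a bicyclooctadiene to an arene; without exception they start from a bicyclooctadiene with cyano groups on both carbons of one double bond and a group on the other double bond. Measured from the minimum at the reactant end of the path, every barrier here is an electronic energy at ωB97M-V/def2-TZVP//B3LYP-D3(BJ)/def2-SVP in the gas phase. From 36.2 kcal/mol to 37.2 kcal/mol run the middle eight tenths of the card's barriers; the median of all is 36.8 kcal/mol. The card's test on itself: each member is left out in turn and given the median of the others; the mean absolute error is 0.4 kcal/mol, and 100% of the estimates lie within two kcal/mol. For this reaction, left out of the count, the card says 36.8 kcal/mol. This reaction's own calculation finds a barrier of 37.1 kcal/mol. Of the card's barriers eight in ten fill a range, and this one lies at its upper edge, within 0.1 kcal/mol of that end. By 0.3 kcal/mol the estimate is too low: a miss smaller than the card's mean error, 0.4 kcal/mol. For the two breaking bonds the card keeps two counts: one of the shorter and one of the longer in each reaction; at the saddle point, eight of ten of the card's reactions show one breaking bond at 2.08 Å to 2.11 Å (C1-C3, set beside the card's shorter ones; the two are equally long here); estimate 2.10 Å, calculation 2.11 Å; eight of ten of the card's reactions show the other breaking bond at 2.12 Å to 2.16 Å (C2-C7, set beside the card's longer ones); estimate 2.13 Å, calculation 2.11 Å.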